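`N#C[C:2](C#N)=[CH:4][CH2:9][N:3]=[N+:7]=[N-:1]>>N#C[C:2](C#N)([CH:4]=[CH2:9])[N:1]=[N+:7]=[N-:3]`

`CC(C)[C:2](C(C)C)=[CH:4][CH2:9][N:3]=[N+:7]=[N-:1]>>CC(C)[C:2](C(C)C)([CH:4]=[CH2:9])[N:1]=[N+:7]=[N-:3]`

Taken from left to right as drawn, the one reaction is a [3,3]-sigmatropic shift of an allylic azide (Winstein rearrangement) and so is the other.

A single change separates the two structures: the two cyano groups on C2 of the cyano member are two isopropyl groups in the isopropyl member. The left-hand side of each reaction is an open chain of three carbon atoms. C2 bears the two varied groups and is doubly bonded to C4, which carries one hydrogen. C9 is a methylene carbon bonded to C4 and to the azide group, whose nitrogen atoms run N3, N7, N1, with N1 as the free end and the seat of the formal negative charge. On the right-hand side, the azide group is bonded to C2 through N1, N3 is the free end and carries the formal negative charge, and C9 is a methylene end. In both members the N1-C2 bond is new and the N3-C9 bond is gone. C9-C4 rises to a double bond and C4-C2 drops to a single bond. The varied groups stand directly on C2 on each side: on the left on a doubly bonded carbon, on the right on a carbon bonded to N1 and C4. C2 and C4 lie between them and C9 on both sides.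

Structures are not part of the comparison: reactants and products are those optimised at B3LYP-D3(BJ)/def2-SVP for both levels; right-hand side less left-hand side, taken between the reactant and the product, each at its lowest located minimum: that is either member's reaction energy; neither the kind of energy nor the medium changes: each number is an electronic reaction energy in the gas phase; reaction energies are ranked with their signs, the more negative being the lower, and not ranked at 1.0 kcal/mol or less apart.

At B3LYP/def2-SVP the reaction energy of the cyano member is 15.8 kcal/mol and that of the isopropyl member 3.6 kcal/mol: the isopropyl member is lower in reaction energy by 12.2 kcal/mol.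

The cyano member's reaction energy at B3LYP-D3(BJ)/def2-SVP amounts to 14.6 kcal/mol, the isopropyl member's to 1.0 kcal/mol; the difference comes to 13.6 kcal/mol, and the lower value belongs to the isopropyl member.

The isopropyl member's reaction energy less the cyano member's equals the energy of an exchange on paper, in which the isopropyl member's reaction runs forwards and the cyano member's backwards.

As the level changes, the cyano member's reaction energy shifts by -1.2 kcal/mol, the isopropyl member's by -2.6 kcal/mol; the difference between the two changes by 1.4 kcal/mol, from -12.2 kcal/mol to -13.6 kcal/mol.

The count for this class covers 106 pairs built from 82 reactions: this change of level shifts a reaction energy by 0.6 kcal/mol and the difference within a pair by 0.4 kcal/mol, median sizes; in eight pairs out of ten the difference changes by at most 0.9 kcal/mol; for the 81 pairs that can be ranked at B3LYP/def2-SVP, the ranking at B3LYP-D3(BJ)/def2-SVP is the same in 77, reversed in 1 and too close to call in 3; this pair was itself counted.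

For one more pair from the class, the difference at B3LYP-D3(BJ)/def2-SVP can be put equal to the one at B3LYP/def2-SVP, a rule that is off by 0.9 kcal/mol or less eight times out of ten; in 77 of the 81 ranked pairs the lower member stays the same; one reaction energy alone shifts by 0.6 kcal/mol in the median, more than the 0.4 kcal/mol of a difference but short of double; agreement between the two settings is counted; the accuracy of either level is a separate matter.

This pair: a change of 1.4 kcal/mol in the difference, outside the 0.9 kcal/mol that covers eight pairs in ten; and the isopropyl member keeps the lower reaction energy from B3LYP/def2-SVP to B3LYP-D3(BJ)/def2-SVP.

How often such an estimate holds was counted on some computed cases of the class; for further cases it may hold less often.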